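What could the forecaster see, and what could it not? It had the structures and the bonds that change, and it had no number from the calculation. The step as drawn is `COC(=O)[C:9]1=[CH:1][C@H:6]2[C:11](=O)[O:8][C@@H:7]1[C:10](c1ccco1)=[CH:2]2>>COC(=O)[c:9]1[cH:1][cH:6][cH:2][c:10](-c2ccco2)[cH:7]1.O=[C:11]=[O:8]`. As drawn, from left to right, this step is a retro-Diels-Alder loss of carbon dioxide from the bicyclic adduct of a 2-pyrone and an alkyne. Read the drawing first. The carbons C1, C6, C2, C10, C7 and C9 make up a six-membered ring, and its two drawn double bonds are C1-C9 and C2-C10. The ester group sits on C9 and the furyl group on C10. C6 carries the carbonyl carbon C11 and C7 carries O8, so the bridge of C11 and O8 spans the ring from C6 to C7. When C6-C11 and C7-O8 break, the bridge leaves as carbon dioxide and the ring remains as a benzene ring with both groups on it.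

What can be argued from that alone? The forecaster reasoned that forming a benzene ring and carbon dioxide would make the step strongly exothermic. It concluded that the transition state should be early. The forecaster expected the breaking bonds to be stretched only moderately at that point. The forecaster judged C7-O8 to be the weaker bond. It reasoned that breaking this bond would leave partial positive character on C7. It expected the furyl group on C10 to help stabilise that character, probably mistakenly, since that group sits on the middle carbon of an allyl unit and cannot share the charge by resonance. The forecaster thought that C6-C11 should gain less from polarization. It expected C7-O8 to be stretched somewhat more than C6-C11. On the height of the barrier, the forecaster argued that the lactone would have to bend and two bonds would have to part some way before the new ring paid anything back. It expected the conjugating substituents to lower the cost.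

Each of those claims needs its own evidence. Is there a single saddle point to speak of? The calculation finds a single imaginary frequency of 612i cm-1, and the path runs in one stage.

How long is the carbon-carbon bond of the bridge at that saddle point, and where did it begin? The optimised structures have C6-C11 at 1.55 Å at the reactant end of the path and C6-C11 at 1.79 Å at the transition state. The forecast of 2.15 Å for C6-C11 is 0.36 Å longer than the calculated value.

The same question goes to the carbon-oxygen bond of the bridge. Here the geometry has C7-O8 at 1.46 Å at the reactant end of the path and C7-O8 at 1.90 Å at the transition state. The forecast of 2.22 Å for C7-O8 is 0.32 Å longer than the calculated value.

What does the motion across the saddle point involve? Of the stretching of the two breaking bonds in the imaginary mode, C6-C11 makes up 50%, and of the stretching of the two breaking bonds in the imaginary mode, C7-O8 makes up 50%.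

Lengths alone leave open how far the bonding has changed, and that needs a measure. Charges are IAO charges and bond orders are Wiberg bond orders in the IAO basis, at B3LYP-D3(BJ)/def2-SVP. The two bonds of the bridge stand at a C6-C11 bond order of 0.60 at the transition state and a C7-O8 bond order of 0.47. Inside the departing fragment, the saddle point has an O8-C11 bond order of 1.42. What of the carbon ring? Its two drawn double bonds have a C1-C9 bond order of 1.60 and a C2-C10 bond order of 1.60. At C6, the ring bonds have a C6-C1 bond order of 1.14 and a C6-C2 bond order of 1.11. At C7, they have a C9-C7 bond order of 1.15 and a C7-C10 bond order of 1.13. How far is that along the way to the products? C6-C11 has covered 33% of the way to its product bond order, and C7-O8 has covered 48% of the way to its product bond order. The two breaking bonds have made 41% of their change in bond order on average. The blind forecast that the transition state would be early does not hold: this is a central transition state.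

That leaves the energies, and they need a stated basis. The level is ωB97M-V/def2-TZVP//B3LYP-D3(BJ)/def2-SVP in the gas phase and the energies are given in electronic energy, unless something else is named; a barrier is counted from the minimum at the reactant end of the path. What separates the two ends of the path? The calculation gives a -45.3 kcal/mol reaction energy in electronic energy between the minima at the two ends of the path at ωB97M-V/def2-TZVP//B3LYP-D3(BJ)/def2-SVP in the gas phase. And how high is the climb to the saddle point? For that climb there is a barrier in electronic energy above the minimum at the reactant end of the path at ωB97M-V/def2-TZVP//B3LYP-D3(BJ)/def2-SVP in the gas phase that comes to 20.3 kcal/mol. The blind forecast of 28.0 kcal/mol for the barrier in electronic energy above the minimum at the reactant end of the path at ωB97M-V/def2-TZVP//B3LYP-D3(BJ)/def2-SVP in the gas phase lies 7.7 kcal/mol over the calculated value.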